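Which bonds have to be made and broken in `O=[C:2]=[CH:1]F.N#Cc1cccc([CH:8]=[O:5])c1>>N#Cc1cccc([C@@H:8]2[C@@H:1](F)[C:2](=O)[O:5]2)c1`? C1-C8 forms, C2-O5 forms, C1-C2 drops to a single bond, and C8-O5 drops to a single bond. Two of these bonds are new, and the other two remain as single bonds, so no pair of atoms comes apart.

What do the two partners bring to these changes? One partner is the ketene `O=[C:2]=[CH:1]F`. Its C2 has a double bond to C1 and a double bond to an unlabelled oxygen, and its C1 bears a fluorine and a hydrogen. The other partner is the aldehyde `N#Cc1cccc([CH:8]=[O:5])c1`. Its C8 bears a hydrogen and a benzene ring and has a double bond to O5, and the cyano group stands meta to C8 on that ring.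

How do the atoms join up? C1 of the ketene bonds to C8 of the aldehyde, and C2 of the ketene bonds to O5 of the aldehyde. Each partner gives two neighbouring atoms, and the two new bonds join these pairs end to end.

What structure comes out? Closing both links gives `N#Cc1cccc([C@H:8]2[O:5][C:2](=O)[C@@H:1]2F)c1`. As drawn, its ring has four atoms, three carbons and one oxygen. C2 keeps its unlabelled oxygen as a carbonyl group and has O5 as a singly bonded neighbour, so it is the carbonyl carbon of a cyclic ester. C1 stands between C2 and C8 and keeps its fluorine and its hydrogen. C8 keeps its hydrogen and the benzene ring. The product as drawn has a defined configuration at both C1 and C8. The cyano group and the benzene ring stay as they are drawn in the aldehyde.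

How high is the barrier of this step?

Each number in a solvent rests on single points at the gas-phase geometries, in electronic energy at B3LYP-D3(BJ)/def2-SVP, and is set against the gas phase; the barrier is counted from the complex of the two partners; up to 0.5 kcal/mol counts as about the same. The calculation arrives at a barrier of 13.7 kcal/mol in the gas phase.

For acetonitrile, the conductor-like model lowers the barrier by 2.9 kcal/mol; SMD lowers it by 3.6 kcal/mol. For toluene, the conductor-like model lowers the barrier by 1.4 kcal/mol; SMD lowers it by 1.8 kcal/mol. Acetonitrile leaves the barrier 1.5 kcal/mol below where toluene leaves it, both in the conductor-like model.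

Charges are IAO charges. The labelled atoms are C1 and C2 of the ketene and C8 and O5 of the aldehyde, where C1-C8 forms, C2-O5 forms, C1-C2 drops to a single bond and C8-O5 drops to a single bond. The labelled atoms bear about as much charge, whatever its sign, at the transition state as at the reactant end of the path. Of every 100 steps computed alike whose labelled atoms bear about as much charge, signs aside, at the transition state, acetonitrile in the conductor-like model lowers the barrier in 51, leaves it about the same in 33 and raises it in 16: this step is one of the 51 with the lower barrier; in SMD acetonitrile lowers this step's barrier.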